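Bonds to make and break, read off the drawing `CO[C@@H]1[C@@H](C#N)[C@H:8]2[N:9]=[N:2][C@:7]1(C)[N:3]=[N:4]2>>CO[C@@H]1[C@@H](C#N)[CH:8]=[N:9][N:2]=[C:7]1C.[N:4]#[N:3]`: C7-N3 breaks, N4-C8 breaks, and no pair of atoms that starts apart ends up joined. The step drawn here, read from left to right, is a retro-Diels-Alder loss of dinitrogen from the bicyclic adduct of an azine and an alkene. The reactant `CO[C@@H]1[C@@H](C#N)[C@H:8]2[N:9]=[N:2][C@:7]1(C)[N:3]=[N:4]2` is a bicyclic molecule with C7 and C8 as its bridgeheads. Three bridges of two atoms each run between them: N2 doubly bonded to N9, N3 doubly bonded to N4, and a bridge of two carbons. C7 carries a methyl group and no hydrogen, while C8 carries one hydrogen. In the carbon bridge, the carbon joined to C7 carries a methoxy group, and the carbon joined to C8 carries a cyano group. The product side holds two molecules. One is dinitrogen, `[N:4]#[N:3]`, built from N3 and N4, and N3-N4 rises to a triple bond. The other is `CO[C@H]1[C:7](C)=[N:2][N:9]=[CH:8][C@@H]1C#N`, a six-membered ring of four carbons and two adjacent nitrogens. In this ring, C7-N2 rises to a double bond, C8-N9 rises to a double bond, and N9-N2 drops to a single bond. C7 and C8 each have four neighbours in the reactant and three in the ring product. The comparison is of electronic energies in the gas phase; the two levels differ in how the energy is computed, not in the structures: the geometries are those of B3LYP-D3(BJ)/def2-SVP; by reaction energy is meant the difference between the separate, relaxed molecules of the two sides. This step's reaction energy reads -33.8 kcal/mol at B3LYP-D3(BJ)/def2-SVP and -36.6 kcal/mol at ωB97M-V/def2-TZVP; the shift is -2.8 kcal/mol. Among the 538 steps counted for this class, the median shift is -3.1 kcal/mol, with eight of ten between -3.6 kcal/mol and -2.4 kcal/mol; this step is among those counted and lies inside that span. As to a further step of the class, take 3.1 kcal/mol off the value at B3LYP-D3(BJ)/def2-SVP, and the result estimates that step's reaction energy at ωB97M-V/def2-TZVP, allowing 0.7 kcal/mol, as far as that span reaches from the median; what the margin covers is the shift's spread among the counted steps, not the error of either level. Applied to this step, the rule turns -33.8 kcal/mol into -36.9 kcal/mol (less 3.1 kcal/mol), where ωB97M-V/def2-TZVP gives -36.6 kcal/mol; the difference, 0.3 kcal/mol, is inside the margin.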